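Before anything else, look at which groups sit on the reacting atoms in the reaction as drawn: `[cH:9]1[cH:7][n:8][n:11][cH:2][n:1]1.C/[CH:10]=[CH:4]/Sc1ccccc1>>C[C@H:10]1[C@@H:7]2[CH:9]=[N:1][C@@H:2]([N:11]=[N:8]2)[C@@H:4]1Sc1ccccc1`. The step drawn here, read from left to right, is a Diels-Alder reaction of an azine with an alkene.

The azine is `c1cnncn1`, a ring of six atoms with three nitrogens and three carbons, each carbon bearing one hydrogen. The alkene is `C/[CH:10]=[CH:4]/Sc1ccccc1`. What sits on its two carbons? C10 carries a methyl group and C4 carries a sulfur atom, and that sulfur carries a phenyl ring. As drawn, the methyl group and the sulfur stand trans across the double bond, and each of these two carbons also has one hydrogen.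

And on the azine side? The reacting atoms there are C7 and C2, which lie opposite each other in the ring. Each bears one hydrogen and no further group. Their neighbours differ, as you can see by walking round the ring. C2 stands between two nitrogens, N11 and N1. C7 stands between a nitrogen, N8, and a carbon, C9, which has a hydrogen of its own.

Which bonds form? Two of them: C7-C10 and C2-C4. So the carbon with the methyl group joins C7, and the carbon with the sulfur joins C2. What happens to the bonds already there? C10-C4 drops to a single bond. In the azine ring, C7-N8, N11-C2, C9-C7 and C2-N1 each drop to a single bond, while N8-N11 and C9-N1 each rise to a double bond. Does any atom lose a neighbour? None does, and nothing leaves.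

You end up with `C[C@@H:10]1[C@@H:4](Sc2ccccc2)[C@H:2]2[N:1]=[CH:9][C@@H:7]1[N:8]=[N:11]2`, a bicycle with C7 and C2 as its bridgeheads. Three bridges of two atoms each link them: C9 and N1, N8 and N11, C10 and C4. C10 still bears its methyl group and C4 its sulfur with the phenyl ring, and the drawing gives each of C7, C2, C10 and C4 a defined configuration.

So where on the path between the two molecules and this bicycle does the saddle point lie, and where does that place this step among its like?

Energies are electronic, at B3LYP-D3(BJ)/def2-SVP in the gas phase, counted from the complex of the two partners; how far a bond has come means the share made of its change in Wiberg bond order between the path's two ends. 25.9 kcal/mol up to the saddle point, -5.5 kcal/mol from end to end of the path. The saddle point in numbers: C7-C10 2.09 Å (bond order 0.44) and C2-C4 2.16 Å (bond order 0.39). The 422 steps of its class, computed alike, have a median of 42% for how far the two forming bonds have come at the saddle point, and eight of ten lie between 39% and 45%; here it is 44% on the mean: this step lies at the upper edge of that span, within a point of its end. Up to a reaction energy of -5.7 kcal/mol, their median, these steps make up the more downhill half, with saddle points at a median of 41%; the other half at 44%: in this class the bonds have come less far at the saddle points of the more downhill steps; this step is of the less downhill half. Taken class by class, 167 classes computed alike: the classes' saddle points lie at a median of 26% in the third with the most downhill median reaction energies (-107.9 kcal/mol to -35.0 kcal/mol), 39% in the middle third, 51% in the third at the uphill end (-7.8 kcal/mol to +38.4 kcal/mol); this step's class, at -5.7 kcal/mol, belongs to the last third; for related steps textbooks know this direction, the more downhill the earlier the saddle point, as the Hammond postulate. A next step of this step's class has 3 points to allow for around the class's median: eight of ten or more of its steps keep within that; less far the more downhill that next step is. B3LYP-D3(BJ)/def2-SVP puts this step's reaction energy too high: on the same geometries ωB97M-V/def2-TZVP gives -11.3 kcal/mol. At ωB97M-V/def2-TZVP the median reaction energy for this step's class would be about -12 kcal/mol in place of -5.7 kcal/mol.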